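Look at the drawing before anything else: `CS(=O)(=O)[N:1]=[N+:6]=[N-:8].N#C[C:9]#[C:4]C#N>>CS(=O)(=O)[n:1]1[n:6][n:8][c:4](C#N)[c:9]1C#N`. The azide `CS(=O)(=O)[N:1]=[N+:6]=[N-:8]` carries a methylsulfonyl group on N1. The alkyne `N#C[C:9]#[C:4]C#N` carries one cyano group on C9 and one on C4. Two bonds form: N1-C9 and N8-C4. The product `CS(=O)(=O)n1nnc(C#N)c1C#N` is a five-membered ring.

Now swap one group. The second azide is `CC[N:1]=[N+:6]=[N-:8]`, with an ethyl group on N1, and the alkyne stays as drawn. Where does the change sit? It sits directly on N1, an atom that gains a bond.

What would you expect from the structures alone? The forecaster reasoned that the two cyano groups would lower the empty orbital of the triple bond. It reasoned that the decisive donation would run from the filled orbital of the azide into that empty orbital. An ethyl group should leave that filled orbital high, and a methylsulfonyl group should drain the azide and pull the orbital down. The forecaster expected the ethyl member to have the lower barrier, and it guessed a size for the gap as well.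

The level is ωB97M-V/def2-TZVP//B3LYP-D3(BJ)/def2-SVP in the gas phase, the energies are given in electronic energy and a barrier is counted from the separated molecules, unless something else is named. The blind forecast that the ethyl member would have the lower barrier holds: the barrier in electronic energy above the separated molecules at ωB97M-V/def2-TZVP//B3LYP-D3(BJ)/def2-SVP in the gas phase for the methylsulfonyl member, 21.6 kcal/mol, is higher than that for the ethyl member, 13.2 kcal/mol. On the size of the gap, the blind forecast of 4.0 kcal/mol for the gap by which the ethyl member would lie below the other, both barriers taken in electronic energy above the separated molecules at ωB97M-V/def2-TZVP//B3LYP-D3(BJ)/def2-SVP in the gas phase, came out 4.4 kcal/mol too small. From member to member, the barrier in electronic energy above the separated molecules at ωB97M-V/def2-TZVP//B3LYP-D3(BJ)/def2-SVP in the gas phase of the methylsulfonyl member lies 8.4 kcal/mol above that of the ethyl member.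

Now you go to the two transition states, and you start with N1-C9, the bond on the changed atom. Bond orders are Wiberg bond orders in the IAO basis, at B3LYP-D3(BJ)/def2-SVP. In the calculation, the two members are about the same in the N1-C9 distance and the mean share of their change in bond order that the two forming bonds have made, all at the transition state.

Then comes N8-C4, at the other end of the azide. In the optimised structures, N8-C4 at the transition state of the methylsulfonyl member, 2.17 Å, is shorter than that bond at the transition state of the ethyl member, 2.26 Å. Now read each member across its own two bonds. N8-C4 at the transition state of the ethyl member, 2.26 Å, is longer than N1-C9, 2.07 Å, and N1-C9 at the transition state of the methylsulfonyl member, 2.07 Å, is shorter than N8-C4, 2.17 Å.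

How evenly do the two bonds change? Computed for both members, the synchronicity at the transition state of the ethyl member, 0.87, is smaller than that at the transition state of the methylsulfonyl member, 0.93. For the sulfonyl side, N1-C9 and N8-C4 are about equally far along at the transition state of the methylsulfonyl member. As for the position on the path, the transition state is early in both members.

Where does the step end? The calculation has the reaction energy in electronic energy between the separate, relaxed molecules of the two sides at ωB97M-V/def2-TZVP//B3LYP-D3(BJ)/def2-SVP in the gas phase for the ethyl member, -77.2 kcal/mol, is lower than that for the methylsulfonyl member, -59.7 kcal/mol.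

How far does the effect hang on the level? For this pair, the barrier in electronic energy above the separated molecules at B3LYP-D3(BJ)/def2-SVP in the gas phase for the methylsulfonyl member, 15.7 kcal/mol, is higher than that for the ethyl member, 9.6 kcal/mol.

And the N8-C4 distance at the transition state: how does it sit beside the barrier?

In this pair the lower barrier in electronic energy above the separated molecules at ωB97M-V/def2-TZVP//B3LYP-D3(BJ)/def2-SVP in the gas phase goes with the longer N8-C4 distance at the transition state.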